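Student: In `CC([NH:5][CH:8]=[O:9])[C:6](N)([OH:4])[CH3:2]>>CC([NH:5][CH:8]([OH:9])[CH3:2])[C:6](N)=[O:4]`, where along the path does the methyl group change hands, and how high is the climb?

Start with what the drawing shows. The reactant `CC([NH:5][CH:8]=[O:9])[C:6]([CH3:2])(N)[OH:4]` has two ends that matter. C6 carries four groups: an amino group, the hydroxyl group made of O4 and H4, the methyl carbon C2, and the carbon of the chain that leads on to N5. N5 in turn bears the formyl group, whose carbon is C8 and whose oxygen is O9. In the product `[CH3:2][CH:8]([OH:9])[NH:5]C(C)[C:6](N)=[O:4]` the methyl carbon sits on C8 and the hydrogen sits on O9. So four bonds must change as drawn. C8-C2 forms and O9-H4 forms. C2-C6 breaks and O4-H4 breaks. C6-O4 rises to a double bond, and C8-O9 drops to a single bond. Count the reacting atoms round, C6, O4, H4, O9, C8, C2, and you have a ring of six.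

Now to what one would expect from the structures alone. A forecaster who saw no number reasoned that the whole difficulty would lie in moving the methyl group. It reasoned that a methyl carbon should have nothing with which to bridge two carbons. The forecaster judged that passing a hydrogen between two oxygen atoms would be cheap by comparison. It therefore expected O4-H4 to change before C2-C6, and it reasoned that the oxygen left behind would then push the methyl group off C6. The forecaster pictured a path in two stages over one saddle, which it thought would be a hydrogen shift and then a methyl migration. It expected a late transition state, with the hydrogen already delivered and the methyl group midway. The forecaster argued that an alkyl shift with no radical or ionic help should be very costly, and it guessed a barrier on those grounds.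

Let us walk the path. Two conventions open it. For the energies, what follows is electronic energy at B3LYP-D3(BJ)/def2-SVP in the gas phase wherever nothing else is named, with each barrier counted from the minimum at the reactant end of the path. For the bonds, the charges are IAO charges and the bond orders are of Wiberg's kind, in the IAO basis.

Look at the start of the stretch and ask where the methyl carbon and the hydrogen stand: 1% into the stretch of the path in which the bonds change, the electronic energy at B3LYP-D3(BJ)/def2-SVP in the gas phase stands at 31.5 kcal/mol above the minimum at the reactant end of the path; C8-C2 is 2.59 Å long (bond order 0.02), O9-H4 is 1.61 Å long (0.13), C2-C6 is 1.75 Å long (0.90), O4-H4 is 0.98 Å long (0.74).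

Where does the top lie? The calculation places it so that the transition state comes at 50% of the stretch of the path in which the bonds change. For the climb itself the calculation gives a barrier of 73.1 kcal/mol in electronic energy above the minimum at the reactant end of the path at B3LYP-D3(BJ)/def2-SVP in the gas phase. Beside it stands a barrier of 78.6 kcal/mol in electronic energy above the minimum at the reactant end of the path at ωB97M-V/def2-TZVP//B3LYP-D3(BJ)/def2-SVP in the gas phase. On the height: the blind forecast of 60.0 kcal/mol for the barrier in electronic energy above the minimum at the reactant end of the path at B3LYP-D3(BJ)/def2-SVP in the gas phase came out 13.1 kcal/mol too low.

On the position of the top: the blind forecast that the transition state would be late does not hold: judged by how far the bond changes have come, the transition state is early.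

Next, look beyond the top and ask the same of the four bonds. There, 76% into the stretch of the path in which the bonds change, the electronic energy at B3LYP-D3(BJ)/def2-SVP in the gas phase stands at 47.0 kcal/mol above the minimum at the reactant end of the path; C8-C2 is 1.95 Å long (bond order 0.82), O9-H4 is 0.99 Å long (0.68), C2-C6 is 2.41 Å long (0.06), O4-H4 is 1.47 Å long (0.18).

What of the two bonds to the hydrogen? The calculation finds that along the path O4-H4 and O9-H4 change together. On the sequence of hydrogen and methyl: the blind forecast that O4-H4 would change before C2-C6 along the path has the numbers leaning against it: beyond the top they put C2-C6 ahead in bond order lost, though not by enough on every measure for a firm call. On the shape of the path: the forecast that the path would run in two stages does not hold: the path has a single stage.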